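`O=C[C:6]1=[CH:4][C@@H:3](c2ccccc2)[S:7](=O)(=O)[CH2:5]1`

A phenyl group on C3, a formyl group on C6 and two oxygen atoms on S7 mark the reacting atoms in `O=C[C:6]1=[CH:4][C@@H:3](c2ccccc2)[S:7](=O)(=O)[CH2:5]1>>O=C[C:6](/[CH:4]=[CH:3]\c1ccccc1)=[CH2:5].O=[S:7]=O`. As drawn, from left to right, this step is a cheletropic loss of sulfur dioxide from a 3-sulfolene to a diene.

What does the starting molecule look like? It is a five-membered ring of C3, C4, C6, C5 and S7. S7 is a sulfonyl sulfur: it bears two oxygen atoms, each by a double bond, and it stands between C3 and C5. C3 is a stereocentre and carries one hydrogen and the phenyl group. C5 is a methylene carbon. C4 carries one hydrogen and is joined to C6 by the one carbon-carbon double bond of the ring.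

What stands next to the two carbons on sulfur? The two carbons differ. The phenyl group sits on C3 itself, and the neighbour of C3 in the ring is C4. C5 bears hydrogen alone, and its neighbour in the ring is C6, which holds the formyl group. The carbonyl carbon of that group is bonded straight to the double bond of the ring.

Which bonds change? C3-S7 breaks and C5-S7 breaks, and S7 departs with its two oxygen atoms as `O=S=O`. Among the carbons, C3-C4 rises to a double bond, C6-C5 rises to a double bond, and C4-C6 drops to a single bond.

What is new in the open chain `[CH2:5]=[C:6](C=O)/[CH:4]=[CH:3]\c1ccccc1`? It has two carbon-carbon double bonds joined through C4-C6. C5 is now a terminal methylene, and C3, now an alkene carbon, has its phenyl group drawn on the same side of C3-C4 as C6.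

Geometries from B3LYP-D3(BJ)/def2-SVP; on them electronic energies in the gas phase, barriers from the reactant at its lowest located minimum. This step's barrier is 32.1 kcal/mol at M06-2X/def2-TZVP and 34.8 kcal/mol at ωB97M-V/def2-TZVP: it moves by +2.7 kcal/mol. That move has a median of +2.1 kcal/mol in its class (477 steps computed alike) and runs from +1.7 kcal/mol to +2.7 kcal/mol in eight of ten: this step lies at the upper edge of that span. For a next step of this class computed alike: add the class's median to the barrier at M06-2X/def2-TZVP and allow for 0.6 kcal/mol: so near the sum came to the barrier at ωB97M-V/def2-TZVP in eight of ten or more of these steps. For this step too the sum came within the allowance: 34.2 kcal/mol, 0.6 kcal/mol from its barrier at ωB97M-V/def2-TZVP.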